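`COC[C@H:4]([O:8][CH:9]=[CH2:6])[CH:1]=[CH2:3]`

Look at the ring of atoms in which the bonds change: C3, C1, C4, O8, C9 and C6. In the reactant `COC[C@H:4]([O:8][CH:9]=[CH2:6])[CH:1]=[CH2:3]` these six atoms make an open chain. C3 and C6 are its two methylene ends, and C4, the carbon that bears the methoxymethyl group, is joined to O8 in the middle. What has to happen on the way to `COC/[CH:4]=[CH:1]/[CH2:3][CH2:6][CH:9]=[O:8]`? One bond forms and one breaks. C6-C3 is the new bond between the two chain ends. O8-C4 breaks. The other four bonds of the chain change places as drawn. C4-C1 rises to a double bond, and C9-O8 rises to a double bond, which gives the aldehyde. C1-C3 drops to a single bond, and C6-C9 drops to a single bond. At the saddle point the reacting atoms form a ring of six atoms, and its shape is a chair.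

You now have the step. How high is its barrier, and how far does that number depend on the level at which you ask? Before any energy, the convention: the level is B3LYP-D3(BJ)/def2-SVP in the gas phase and the energies are given in electronic energy, unless something else is named; a barrier is counted from the reactant at its lowest located minimum. The saddle point and the minima on both sides were optimised there, and every other level is a single point on those geometries.

Start at the geometry's own level, where the climb comes out as a barrier in electronic energy above the reactant at its lowest located minimum at B3LYP-D3(BJ)/def2-SVP in the gas phase that comes to 26.2 kcal/mol. What do you get at the next level? You get a barrier in electronic energy above the reactant at its lowest located minimum at B3LYP/6-31G(d)//B3LYP-D3(BJ)/def2-SVP in the gas phase that comes to 26.9 kcal/mol. The third level yields a barrier in electronic energy above the reactant at its lowest located minimum at B3LYP-D3(BJ)/def2-TZVP//B3LYP-D3(BJ)/def2-SVP in the gas phase that comes to 24.9 kcal/mol. Next in line stands a barrier in electronic energy above the reactant at its lowest located minimum at M06-2X/6-31G(d)//B3LYP-D3(BJ)/def2-SVP in the gas phase that comes to 32.8 kcal/mol. The list closes with a barrier in electronic energy above the reactant at its lowest located minimum at ωB97M-V/def2-TZVP//B3LYP-D3(BJ)/def2-SVP in the gas phase that comes to 32.0 kcal/mol.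

And the energy of the whole step? At the geometry's own level the calculation finds a reaction energy in electronic energy between the separate, relaxed molecules of the two sides at B3LYP-D3(BJ)/def2-SVP in the gas phase that comes to -17.0 kcal/mol. Of the single points, take just one here, a reaction energy in electronic energy between the separate, relaxed molecules of the two sides at ωB97M-V/def2-TZVP//B3LYP-D3(BJ)/def2-SVP in the gas phase that comes to -17.1 kcal/mol.

Now set each barrier against the geometry's own level, in the same order. Going from B3LYP-D3(BJ)/def2-SVP to B3LYP/6-31G(d)//B3LYP-D3(BJ)/def2-SVP, in electronic energy in the gas phase, moves the barrier, counted from the reactant at its lowest located minimum, by 0.6 kcal/mol, which counts as about the same. Going from B3LYP-D3(BJ)/def2-SVP to B3LYP-D3(BJ)/def2-TZVP//B3LYP-D3(BJ)/def2-SVP, in electronic energy in the gas phase, lowers the barrier, counted from the reactant at its lowest located minimum, by 1.3 kcal/mol. Going from B3LYP-D3(BJ)/def2-SVP to M06-2X/6-31G(d)//B3LYP-D3(BJ)/def2-SVP, in electronic energy in the gas phase, raises the barrier, counted from the reactant at its lowest located minimum, by 6.5 kcal/mol. Going from B3LYP-D3(BJ)/def2-SVP to ωB97M-V/def2-TZVP//B3LYP-D3(BJ)/def2-SVP, in electronic energy in the gas phase, raises the barrier, counted from the reactant at its lowest located minimum, by 5.8 kcal/mol.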